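`C/[C:1](=[N:8]\O)[CH2:5][C:2]#N`

Notes to self on the cyano shift. Bonds to track: N8-C2 forms and C5-C2 breaks. That is the whole step as far as made and broken bonds go. The labelled reaction is `C/[C:1](=[N:8]\O)[CH2:5][C:2]#N>>C[C:1]([N:8](O)[C:2]#N)=[CH2:5]`.

Reading the reactant `C/[C:1](=[N:8]\O)[CH2:5][C:2]#N`: C1 carries a methyl group, the double bond to N8 (which bears the hydroxyl group) and the methylene C5. C5 holds the cyano carbon C2. In the product `C[C:1]([N:8](O)[C:2]#N)=[CH2:5]` the cyano group sits on N8, and C5 is a terminal methylene. Along the way C5-C1 rises to a double bond, and C1-N8 drops to a single bond. So the cyano carbon walks from one end of the C5, C1, N8 unit to the other end. At the saddle point the reacting atoms C2, C5, C1 and N8 form a ring of four atoms.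

The geometries of the saddle point and of the minima on both sides come from B3LYP-D3(BJ)/def2-SVP, in the gas phase. Every other level here is a single point on those structures.

Questions I want answered for later. How high is the barrier for this migration? What does the number do when the same structures are handed to another level? What does the dispersion term contribute? Where does the product end of the path lie in energy?

Convention before any energy: what follows is electronic energy at B3LYP-D3(BJ)/def2-SVP in the gas phase wherever nothing else is named, with each barrier counted from the minimum at the reactant end of the path.

Shifts come before the barriers themselves. On the dispersion term: at B3LYP-D3(BJ)/def2-SVP, in electronic energy, the D3(BJ) dispersion term moves the barrier, counted from the minimum at the reactant end of the path, by 0.2 kcal/mol, which counts as about the same. Next level in line: going from B3LYP-D3(BJ)/def2-SVP to M06-2X/def2-TZVP//B3LYP-D3(BJ)/def2-SVP, in electronic energy in the gas phase, raises the barrier, counted from the minimum at the reactant end of the path, by 4.4 kcal/mol. And for the remaining one, going from B3LYP-D3(BJ)/def2-SVP to ωB97M-V/def2-TZVP//B3LYP-D3(BJ)/def2-SVP, in electronic energy in the gas phase, raises the barrier, counted from the minimum at the reactant end of the path, by 4.5 kcal/mol.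

Now the barriers, same order of levels. For the geometry's own level the calculation finds a barrier in electronic energy above the minimum at the reactant end of the path at B3LYP-D3(BJ)/def2-SVP in the gas phase that comes to 68.9 kcal/mol. With the dispersion term left off there is a barrier in electronic energy above the minimum at the reactant end of the path at B3LYP/def2-SVP//B3LYP-D3(BJ)/def2-SVP in the gas phase that comes to 69.1 kcal/mol. The third entry is a barrier in electronic energy above the minimum at the reactant end of the path at M06-2X/def2-TZVP//B3LYP-D3(BJ)/def2-SVP in the gas phase that comes to 73.4 kcal/mol. The fourth entry is a barrier in electronic energy above the minimum at the reactant end of the path at ωB97M-V/def2-TZVP//B3LYP-D3(BJ)/def2-SVP in the gas phase that comes to 73.5 kcal/mol.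

Reaction energies, kept apart from the barriers, same order again. The starting level has a 21.1 kcal/mol reaction energy in electronic energy between the minima at the two ends of the path at B3LYP-D3(BJ)/def2-SVP in the gas phase. Its partner minus the dispersion term has a 21.6 kcal/mol reaction energy in electronic energy between the minima at the two ends of the path at B3LYP/def2-SVP//B3LYP-D3(BJ)/def2-SVP in the gas phase. Then comes a 22.7 kcal/mol reaction energy in electronic energy between the minima at the two ends of the path at M06-2X/def2-TZVP//B3LYP-D3(BJ)/def2-SVP in the gas phase. Closing the list is a 24.1 kcal/mol reaction energy in electronic energy between the minima at the two ends of the path at ωB97M-V/def2-TZVP//B3LYP-D3(BJ)/def2-SVP in the gas phase.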